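Which bonds have to be made and broken in `Cl[C:3]#[N+:4][N-:5]c1ccccc1.COCC[C:2]#[CH:9]>>COCC[c:2]1[c:3](Cl)[n:4][n:5](-c2ccccc2)[cH:9]1`, and what sits at each reacting atom?

The step drawn here, read from left to right, is a 1,3-dipolar cycloaddition of a nitrile imine to an alkyne.

Two bonds form, C3-C2 and N5-C9. The nitrile imine is an open chain of C3, N4 and N5: C3 carries a chlorine and is triple-bonded to N4, N4 is bonded to N5, and N5 carries a phenyl group. Its formal charges stand at N4, positive, and at N5, negative. The alkyne has C2 triple-bonded to C9; C9 carries a hydrogen, and C2 carries a chain of two methylene groups ending in a methoxy group. No drawn bond breaks outright: the step joins two molecules into one. The new bond C3-C2 links the chlorine-bearing carbon to the chain-bearing carbon of the alkyne, and the new bond N5-C9 links the phenyl-bearing nitrogen to the hydrogen-bearing end of the alkyne. The formal charges of the nitrile imine are absent from the drawn product. C2, C3, N4, N5 and C9 make up the five-membered ring of the product, in that sequence, with C9 closing back onto C2. C3-N4, drawn triple in the reactant, stands there as a ring bond, and C2-C9, drawn triple in the alkyne, does as well. The two nitrogens stand next to each other in the ring, and N4 is the one that carries no substituent of its own, while C9 is the ring carbon next to N5.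

Each barrier stands above the separated molecules; the barriers told here are electronic energies, all at B3LYP-D3(BJ)/def2-SVP; no structure was relaxed in a solvent model: each such model acts on the gas-phase geometries as they are. This step's barrier stands at 3.3 kcal/mol in the gas phase and at 4.2 kcal/mol in a conductor-like polarizable continuum model of toluene, and the shift is +0.9 kcal/mol. Among the steps counted for the class, 341 in all, a median shift of +1.2 kcal/mol is found, and a span of +0.8 kcal/mol to +1.7 kcal/mol for eight of ten; this step is one of the counted; it lies within that span. When a further step of the class is taken up, its barrier in the gas phase plus 1.2 kcal/mol stands for the one in the conductor-like model of toluene, the margin being 0.5 kcal/mol, the span's greatest distance from the median; the margin is as wide as the shift scatters in the class and says nothing of a model's accuracy. This step's barrier by the rule is 3.3 kcal/mol plus 1.2 kcal/mol, which is 4.5 kcal/mol; the barrier computed in the conductor-like model of toluene is 4.2 kcal/mol, and that leaves 0.3 kcal/mol, inside the margin; had nothing been added, 0.9 kcal/mol would lie between the two.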